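A: Read the drawing: `CO[B:4](OC)[C@H:5]1[CH:1]=[CH:6][C:7](C(F)F)=[CH:9]1>>CO[B:4](OC)[C@@H:1]1[CH:5]=[CH:9][C:7](C(F)F)=[CH:6]1`. On the left, boron carries two methoxy groups and sits on C5, which also bears a hydrogen. The ring has five carbons, and C5 is the one ring carbon with no double bond. Its ring neighbours are C1 and C9, each bearing a hydrogen. The difluoromethyl group stands on C7, which is bonded to C6 and C9.

B: Where does the boron end up on the right?

A: On C1, a ring neighbour of C5. The difluoromethyl group stays on C7.

B: What has to change between the two drawings?

A: B4-C5 breaks and B4-C1 forms. C1-C6 drops to a single bond, and so does C7-C9. C5-C9 rises to a double bond, and so does C6-C7.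

B: What class of step is that?

A: As drawn, from left to right, this step is a [1,5]-sigmatropic shift of a boryl group around a cyclopentadiene ring. The two sides of this step are mirror images of one molecule, which a drawing without stereo marks does not show: the step is degenerate.

B: Which level gave the structures?

A: The saddle point and the minima on both sides were optimised at B3LYP-D3(BJ)/def2-SVP. Every other level here is a single point on those geometries.

B: What is open, then? How high is the barrier at this saddle point, and how far does the number differ from level to level?

A: The convention comes ahead of any energy. The setting, unless another is named: electronic energy, B3LYP-D3(BJ)/def2-SVP, the gas phase; a barrier is measured from the reactant at its lowest located minimum. I propose we take the shifts from that level, and the barriers themselves afterwards.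

B: Begin with B3LYP/6-31G(d).

A: In electronic energy in the gas phase, the change from B3LYP-D3(BJ)/def2-SVP to B3LYP/6-31G(d)//B3LYP-D3(BJ)/def2-SVP moves the barrier, counted from the reactant at its lowest located minimum, by 0.1 kcal/mol, which counts as about the same.

B: Now PBE0-D3(BJ)/def2-TZVP.

A: In electronic energy in the gas phase, the change from B3LYP-D3(BJ)/def2-SVP to PBE0-D3(BJ)/def2-TZVP//B3LYP-D3(BJ)/def2-SVP lowers the barrier, counted from the reactant at its lowest located minimum, by 3.0 kcal/mol.

B: And ωB97X-D/def2-TZVP?

A: In electronic energy in the gas phase, the change from B3LYP-D3(BJ)/def2-SVP to ωB97X-D/def2-TZVP//B3LYP-D3(BJ)/def2-SVP moves the barrier, counted from the reactant at its lowest located minimum, by 0.4 kcal/mol, which counts as about the same.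

B: Those are shifts. What are the barriers themselves, in the same order of levels?

A: The barrier in electronic energy above the reactant at its lowest located minimum in the gas phase, always with the saddle point and the minima on both sides as optimised at B3LYP-D3(BJ)/def2-SVP, comes to 16.6 kcal/mol at B3LYP-D3(BJ)/def2-SVP, 16.7 kcal/mol at B3LYP/6-31G(d), 13.6 kcal/mol at PBE0-D3(BJ)/def2-TZVP and 16.2 kcal/mol at ωB97X-D/def2-TZVP.

B: One question remains: what separates the two ends of the step at each of these levels?

A: The calculation has a 0.0 kcal/mol reaction energy between the reactant and the product, each at its lowest located minimum, in electronic energy at B3LYP-D3(BJ)/def2-SVP in the gas phase. Next comes a 0.0 kcal/mol reaction energy between the reactant and the product, each at its lowest located minimum, in electronic energy at B3LYP/6-31G(d)//B3LYP-D3(BJ)/def2-SVP in the gas phase. Then stands a 0.0 kcal/mol reaction energy between the reactant and the product, each at its lowest located minimum, in electronic energy at PBE0-D3(BJ)/def2-TZVP//B3LYP-D3(BJ)/def2-SVP in the gas phase. The last entry is a 0.0 kcal/mol reaction energy between the reactant and the product, each at its lowest located minimum, in electronic energy at ωB97X-D/def2-TZVP//B3LYP-D3(BJ)/def2-SVP in the gas phase.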